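Two new bonds have to be made in `[N-:7]=[N+:6]=[O:4].CC(C)(C)O[C:3](C)=[CH2:8]>>CC(C)(C)O[C@:3]1(C)[O:4][N:6]=[N:7][CH2:8]1`: O4-C3 and N7-C8. In the same step O4-N6 drops to a single bond, and C3-C8 drops to a single bond.

Take the two partners one at a time. `[N-:7]=[N+:6]=[O:4]` is a chain of three heavy atoms: N7 at one end with the minus charge, N6 in the middle with the plus charge, and O4 at the other end. `CC(C)(C)O[C:3](C)=[CH2:8]` is an alkene with its double bond between C3 and C8. C3 carries a methyl group and the oxygen of a tert-butoxy group, and C8 is a methylene end.

The two ends of the chain go to the two ends of the double bond: O4 goes to C3 and N7 goes to C8, so a ring closes. The product `CC(C)(C)O[C@:3]1(C)[O:4][N:6]=[N:7][CH2:8]1` has a five-membered ring. Read round it, the ring runs C3, O4, N6, N7, C8. Every atom of the chain ends up in that ring, and so do both carbons of the double bond. The methyl group and the tert-butoxy group stay outside it, both on C3. N6 and N7 are joined by a double bond in the drawing of the product, and the formal charges of the chain are gone. No hydrogen moves anywhere in the drawing.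

The step drawn here, read from left to right, is a 1,3-dipolar cycloaddition of nitrous oxide to an alkene.

Now for what the calculation makes of this drawing. By bond order is meant the Wiberg bond order in the IAO basis. For the energies, here the level is B3LYP-D3(BJ)/def2-SVP in the gas phase, energies are told in electronic energy and a barrier is measured from the complex of the two partners, save where something else is named. The path runs in one stage.

The atoms to watch are N7 and C8 on one side, O4 and C3 on the other. Once 23% of the stretch of the path in which the bonds change lies behind, the electronic energy at B3LYP-D3(BJ)/def2-SVP in the gas phase has come to 23.0 kcal/mol above the complex of the two partners; O4-C3 measures 2.41 Å (bond order 0.12), N7-C8 measures 2.15 Å (0.27).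

Where does the transition state lie? The transition state comes at 37% of the stretch of the path in which the bonds change. Early or late is judged here by the bond orders: on average the two forming bonds have come 36% of their way at the transition state (early under 40%, late over 60%), which makes it early; the place on the way, in per cent of the stretch, is a second measure.

How high does the step reach? The step has to clear a barrier that comes to 25.4 kcal/mol in electronic energy above the complex of the two partners at B3LYP-D3(BJ)/def2-SVP in the gas phase. Beside it stands a barrier that comes to 30.8 kcal/mol in electronic energy above the complex of the two partners at ωB97M-V/def2-TZVP//B3LYP-D3(BJ)/def2-SVP in the gas phase.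

Do the two new bonds, O4-C3 and N7-C8, change together or one after the other? Along the path N7-C8 changes before O4-C3. In numbers, N7-C8 reaches half of its change at 38% of the stretch of the path in which the bonds change, and O4-C3 reaches half of its change at 66% of that stretch.

Now look again at N7-C8 and O4-C3. Once 51% of the stretch of the path in which the bonds change lies behind, the electronic energy at B3LYP-D3(BJ)/def2-SVP in the gas phase has come to 22.3 kcal/mol above the complex of the two partners; O4-C3 measures 2.17 Å (bond order 0.32), N7-C8 measures 1.77 Å (0.71). The path goes on beyond the point at 51% of that stretch: the energy there is still 25.3 kcal/mol above the minimum at the product end of the path. For the whole step the calculation gives a -3.0 kcal/mol reaction energy in electronic energy between the minima at the two ends of the path at B3LYP-D3(BJ)/def2-SVP in the gas phase.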